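`[H]/N=[CH:5]/[C:8](O)=[C:3](\N)O`

Student: When H5 shifts from C5 to C3 in `[H]/N=[CH:5]/[C:8](O)=[C:3](\N)O`, what does the saddle point look like and how high is the barrier?

Tutor: Let us read the drawing before anything else. C5 is the imine carbon: it carries a double bond to nitrogen, the hydrogen H5 and a single bond to C8. C8 bears a hydroxyl group and is drawn with a double bond to C3. C3 bears an amino group and a second hydroxyl group. In the product `N=[C:5]=[C:8](O)[CH:3](N)O` the former H5 stands on C3, which now has four single bonds, and C5 holds two double bonds, one to nitrogen and one to C8.

The list of changes is short. C3-H5 forms. C5-H5 breaks. C8-C5 rises to a double bond, and C3-C8 drops to a single bond. C3 and C5 are both bonded to C8 and have no bond to each other, so the reacting atoms C5, H5, C3 and C8 make a ring of four at the saddle point.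

What would one expect from the structures alone? The forecaster pictured the hydrogen bridging two carbons that share no bond, partly bonded to each. It reasoned that orbital overlap in such a four-centre arrangement should be poor, so the barrier should be very high. The forecaster thought the hydroxyl and amino groups on C3 would make that carbon willing to take up the hydrogen, and that the imine nitrogen could steady the charge left at C5. The forecaster judged that the product gives up the conjugation of the reactant, so the step should cost energy. From that it expected C3-H5 to be further along than C5-H5. Both partial bonds were expected to be stretched beyond an ordinary carbon-hydrogen bond, with the forming one expected to be the slightly shorter.

Now the geometry. In the calculation, C3-H5 at the transition state, 1.53 Å, is longer than C5-H5, 1.43 Å. The guess that the forming bond would be the shorter of the two did not hold. For the forming bond, the blind forecast of 1.38 Å for C3-H5 at the transition state came out 0.15 Å too short, which counts as a hit. For the breaking bond, the forecast of 1.43 Å for C5-H5 came out exactly right, which counts as a hit.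

How far has each bond come? A word on terms: by bond order is meant the Wiberg bond order in the IAO basis, by charge the IAO charge, at B3LYP-D3(BJ)/def2-SVP on the data set's geometries. The calculation gives a bond order of 0.39 for C3-H5 at the transition state and a bond order of 0.43 for C5-H5. In shares of the whole change, C3-H5 has made 42% of its change in bond order, and C5-H5 has made 55% of its change in bond order. The blind forecast that C3-H5 would be further along than C5-H5 at the transition state has the numbers leaning against it: they put C5-H5 ahead, though not by enough on every measure for a firm call. The carbon skeleton shows a bond order of 1.52 for C8-C5 at the transition state and a bond order of 1.06 for C3-C8. As for where the saddle point stands between the two sides, the transition state is central.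

Is the hydrogen handed over with much charge on it? The calculation gives a charge of 0.01 e on H5 at the transition state, beside a charge of 0.31 e on C3.

Only now the energies, and a convention is needed: the level is B3LYP-D3/TZVP in the gas phase and the energies are given in electronic energy, unless something else is named; a barrier is counted from the reactant as the data set optimised it on its own. The energies are the RGD1 data set's own, at B3LYP-D3/TZVP; the set assigned the saddle point to this reaction with a trained classifier and reports no path followed from it at a DFT level; bond orders and charges are ours, at B3LYP-D3(BJ)/def2-SVP on the data set's geometries. For the climb the calculation gives a barrier of 67.2 kcal/mol in electronic energy at B3LYP-D3/TZVP in the gas phase (above the reactant as the data set optimised it on its own). On that number, the blind forecast of 66.0 kcal/mol for the barrier in electronic energy at B3LYP-D3/TZVP in the gas phase (above the reactant as the data set optimised it on its own) came out 1.2 kcal/mol too low, which counts as a hit. Comparing the two sides, the calculation gives a reaction energy of 21.3 kcal/mol in electronic energy at B3LYP-D3/TZVP in the gas phase (between the molecules of the two sides, each as the data set optimised it on its own). For the way back it gives a reverse barrier of 45.9 kcal/mol in electronic energy at B3LYP-D3/TZVP in the gas phase (above the product as the data set optimised it on its own).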